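How high is the barrier in `C/[N:9]=[C:6](\c1ccc(Br)cc1)[O:1][c:5]1ccccc1>>C[N:9]([C:6](c1ccc(Br)cc1)=[O:1])[c:5]1ccccc1`, and what does its transition state look like?

The first thought of a forecaster seeing only these structures would be that the lone pair of N9 should attack C5 as the C5-O1 bond breaks. As drawn, from left to right, this step is a Chapman rearrangement.

Let us look at what is drawn. N9 and O1 both sit on C6, and the phenyl ring moves from O1 to N9, so C5-N9 forms and C5-O1 breaks. Meanwhile O1-C6 rises to a double bond and C6-N9 drops to a single bond. The methyl group stays on N9, and the bromophenyl group stays on C6.

Now follow the reasoning from there. The forecaster reasoned that this tether would hold the ring in a tight arrangement with poor orbital overlap. It thought that C5 would be poorly prepared to accept the lone pair of N9, with no nitro or cyano group on the ring to take up the developing negative charge. The bromophenyl group was thought to be too remote to do more than modestly change the electron density at N9. The forecaster concluded that each of these points would push the barrier up.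

For the saddle point, the forecaster pictured C5 pyramidalized and shared between N9 and O1. It expected the tight geometry to make C5-N9 fairly short already, and it expected C5-O1 to be stretched. The forecaster argued that a strong driving force would pull the saddle toward the reactant side, and it reasoned that the bond formation demanded by the tight geometry would pull the other way. The forecaster concluded that the transition state would be central.

With that in mind, we can turn to the calculation. One convention comes first: the level is PBE0-D3(BJ)/def2-TZVP//B3LYP-D3(BJ)/def2-SVP in the gas phase and the energies are given in electronic energy, unless something else is named; a barrier is counted from the minimum at the reactant end of the path. Across the whole step, the calculation finds a reaction energy in electronic energy between the minima at the two ends of the path at PBE0-D3(BJ)/def2-TZVP//B3LYP-D3(BJ)/def2-SVP in the gas phase that comes to -17.4 kcal/mol.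

And the height you asked about? The computed climb is a barrier of 38.1 kcal/mol in electronic energy above the minimum at the reactant end of the path at PBE0-D3(BJ)/def2-TZVP//B3LYP-D3(BJ)/def2-SVP in the gas phase. The blind forecast of 40.0 kcal/mol for the barrier in electronic energy above the minimum at the reactant end of the path at PBE0-D3(BJ)/def2-TZVP//B3LYP-D3(BJ)/def2-SVP in the gas phase came out 1.9 kcal/mol too high, which counts as a hit.

Next comes the route itself. The path runs in one stage. To have a yardstick for the saddle point, stand for a moment at the two ends of the path. The optimised structures there have C5-O1 measuring 1.38 Å at the reactant end of the path and C5-N9 measuring 1.43 Å at the product end of the path.

Now move to the saddle point. The new bond at the ring carbon appears as C5-N9 measuring 1.82 Å at the transition state. The forecast of 2.02 Å for C5-N9 came out 0.20 Å too long. The bond to oxygen stands as C5-O1 measuring 1.69 Å. The forecast of 1.85 Å for C5-O1 came out 0.16 Å too long.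

You also asked what the transition state looks like, and lengths alone leave that open. The charges are IAO charges and the bond orders are of Wiberg's kind, in the IAO basis, at B3LYP-D3(BJ)/def2-SVP. Take the charges first, each read beside its value in the reactant. On the nitrogen side we have N9 with a charge of -0.32 e at the reactant end of the path and N9 with a charge of -0.23 e at the transition state. On the oxygen side stand O1 with a charge of -0.32 e at the reactant end of the path and O1 with a charge of -0.40 e at the transition state. The ring carbon shows C5 with a charge of 0.20 e at the reactant end of the path and C5 with a charge of 0.24 e at the transition state.

Then come the bond orders. The two bonds at the ring carbon appear as C5-N9 with a bond order of 0.51 and C5-O1 with a bond order of 0.58. Around the central carbon, the calculation has O1-C6 with a bond order of 1.25 and C6-N9 with a bond order of 1.53.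

How far along the way is each bond at C5? C5-N9 has made 50% of its change in bond order, and C5-O1 has made 41% of its change in bond order. On average the two forming and breaking bonds stand at 46% of their change in bond order. The blind forecast that the transition state would be central holds: the transition state is central.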